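In `CO[c:3]1o[cH:8][cH:6][cH:4]1.COC(=O)[CH:5]=[O:7]>>COC(=O)[C@H:5]1[C@@:3]2(OC)O[C@H:8]([CH:6]=[CH:4]2)[O:7]1`, a methoxy group sits on C3 of a furan ring, next to the ring oxygen, and a methoxycarbonyl group sits on C5, the aldehyde carbon of methyl glyoxylate. As drawn, from left to right, this step is a hetero-Diels-Alder reaction of a diene with a heterodienophile. In the furan, C3 and C8 are the two carbons bonded to the ring oxygen, and C4 and C6 link them along the other side of the ring; C4, C6 and C8 each carry one hydrogen. In methyl glyoxylate, the aldehyde double bond joins C5 to O7, and C5 carries one hydrogen. The product is a single bridged bicyclic molecule. C3-C5 forms between the methoxy-bearing furan carbon and the aldehyde carbon, and C8-O7 forms between the second oxygen-bound furan carbon and the aldehyde oxygen. C5-O7 drops to a single bond. C3-C4 drops to a single bond, as does C6-C8, and C4-C6 rises to a double bond. C3 and C8 are the bridgeheads, linked by three bridges: the furan oxygen, the pair C4 and C6, and the pair C5 and O7. C3 and C8 each bear two oxygen atoms, and C3, C5 and C8 are drawn as stereocentres. By reaction energy is meant the difference between the separate, relaxed molecules of the two sides; both levels are run on one set of geometries, from B3LYP-D3(BJ)/def2-SVP; all energies are electronic energies in the gas phase. This step's reaction energy reads 6.1 kcal/mol at B3LYP/def2-SVP and -0.9 kcal/mol at B3LYP-D3(BJ)/def2-SVP: a shift of -7.0 kcal/mol; so the reaction energy changes sign with the level. In this class, with 648 steps counted, the shift has a median of -6.7 kcal/mol, eight of ten from -8.3 kcal/mol to -5.1 kcal/mol; this step, one of those counted, lies inside that span. Given a further step of the class, take 6.7 kcal/mol off the value at B3LYP/def2-SVP, and the result estimates its reaction energy at B3LYP-D3(BJ)/def2-SVP; the margin is 1.6 kcal/mol, as far as that span reaches from the median; the margin is on the shift between the two levels alone, not on how accurate either level is. Applied to this step, the rule turns 6.1 kcal/mol into -0.6 kcal/mol (less 6.7 kcal/mol); the value computed at B3LYP-D3(BJ)/def2-SVP is -0.9 kcal/mol, 0.3 kcal/mol away, inside the margin.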